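The bonds to be made and broken are those of `FC(F)(F)[C:1]([O:5][CH2:9][C:2]#[CH:7])=[CH2:6]>>FC(F)(F)[C:1](=[O:5])[CH2:6][CH:7]=[C:2]=[CH2:9]`: C6-C7 and O5-C9. As drawn, from left to right, this step is a propargyl Claisen-type [3,3]-sigmatropic rearrangement to an allene.

What is the starting molecule? `[CH:7]#[C:2][CH2:9][O:5][C:1](=[CH2:6])C(F)(F)F` is an ether, and O5 is its bridging oxygen. On one side of O5 stands C1, which carries the trifluoromethyl group and is double-bonded to C6, a methylene end with two hydrogens. On the other side stands C9, a methylene carbon with two hydrogens, bonded to C2. C2 bears no hydrogen and is triple-bonded to C7, which carries one hydrogen.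

Which atoms take part? Read from end to end, the chain runs C6, C1, O5, C9, C2, C7, and all six are reacting atoms. C6 and C7 are its two ends, and they are the atoms that the new bond joins. At the saddle point the reacting atoms form a ring of six atoms.

What becomes of the bonds in between? O5-C9 is lost, which cuts the ether link. C1-O5 rises to a double bond, and C6-C1 drops to a single bond. On the other arm, C9-C2 rises to a double bond, and C2-C7 drops from a triple bond to a double bond.

What is new in the product? `[CH2:9]=[C:2]=[CH:7][CH2:6][C:1](=[O:5])C(F)(F)F` is a ketone with the carbonyl group C1-O5 and the trifluoromethyl group on C1. The new C6-C7 bond ties a methylene group, C6, to an allene running C7, C2, C9, which ends in the methylene carbon C9.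

Counted from the reactant at its lowest located minimum: electronic energies, gas phase, geometries from B3LYP-D3(BJ)/def2-SVP throughout.

This step's barrier reads 30.3 kcal/mol at M06-2X/def2-TZVP and 29.1 kcal/mol at ωB97M-V/def2-TZVP, a move by -1.2 kcal/mol. That move has a median of -1.2 kcal/mol in its class (112 steps computed alike) and runs from -1.8 kcal/mol to -0.9 kcal/mol in eight of ten: this step lies inside that span. In eight of ten or more of these steps the class's median, added to the barrier at M06-2X/def2-TZVP, gave the barrier at ωB97M-V/def2-TZVP to within 0.6 kcal/mol: on a next step of the class computed alike allow for that much. On this step itself 30.3 kcal/mol with the median added gives 29.1 kcal/mol, 0.0 kcal/mol from the 29.1 kcal/mol at ωB97M-V/def2-TZVP: within that allowance; with nothing added the two barriers lie 1.2 kcal/mol apart; this step is one of the 112 steps counted.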